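I begin with what the forecaster could see. It had the structures, the bonds that change, the level, the medium and the question. It had no number from the calculation. I take the same seat and read the drawing.

The step as drawn is `CCC(=O)[C:5]1=[CH:6][C:4](=O)[C@H:1]1Cl>>CCC(=O)/[C:5]([CH:6]=[C:4]=O)=[CH:1]/Cl`.

I go through the left side atom by atom. C1, C4, C5 and C6 make a four-membered ring. C1 carries the chlorine and one hydrogen. C4 is the ring carbonyl carbon. C5 carries the propanoyl group, and C6 carries one hydrogen. C5 and C6 share the ring double bond. Now the right side. The ring is gone. C4-C1 breaks. C4-C6 rises to a double bond, so C4 ends up as the central carbon of a ketene. C5-C1 rises to a double bond, and the chlorine now stands on an alkene carbon. C6-C5 drops to a single bond.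

As drawn, from left to right, this step is an electrocyclic ring opening of a cyclobutenone to a vinylketene.

So far I have only read the drawing. Now I retell the forecaster's reasoning, one step at a time. The forecaster reasoned that the small ring would keep the barrier down. It reasoned that the chlorine on C1 would feed a lone pair into the breaking bond, and it expected this to bring the barrier below that of the bare ring. The forecaster reasoned that the propanoyl group on C5 would stabilise both ends of the path about equally. It expected that group to change the barrier by little. The forecaster expected C4-C1 to be well stretched at the transition state and still some way from broken. It pictured C1 and C4 twisting out of the ring in a conrotatory sense as that bond stretched. It concluded that the transition state would sit centrally between reactant and product.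

That leaves me three items to check: the barrier, the length of C4-C1 and the place of the transition state.

I open the calculation with the shape of the path. The path has a single stage.

The breaking bond is my next stop. The optimised structures have C4-C1 at 1.57 Å at the reactant end of the path and C4-C1 at 2.12 Å at the transition state. The forecast of 2.12 Å for C4-C1 is exactly the calculated value and counts as a hit.

I want the electrons now, and I need the terms for them. The charges are IAO charges and the bond orders are of Wiberg's kind, in the IAO basis, at B3LYP-D3(BJ)/def2-SVP. The breaking bond has two ends, and I take each in turn. At one end I read a charge of 0.38 e on C4 at the reactant end of the path, and beside it a charge of 0.41 e on C4 at the transition state. At the other end I read a charge of -0.15 e on C1 at the reactant end of the path, and beside it a charge of -0.22 e on C1 at the transition state.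

Next I ask how far each bond has come. The breaking bond shows a bond order of 0.41 for C4-C1. Around the ring I read a bond order of 1.31 for C4-C6, a bond order of 1.28 for C5-C1 and a bond order of 1.40 for C6-C5. C4-C1 has made 58% of its change in bond order. As for where the transition state sits on the path, the blind forecast that the transition state would be central holds: this is a central transition state.

Energies are all that remain. The level is ωB97M-V/def2-TZVP//B3LYP-D3(BJ)/def2-SVP in the gas phase and the energies are given in electronic energy, unless something else is named; a barrier is counted from the reactant at its lowest located minimum. I settle the balance of the two sides before I climb. The ring opening comes with a reaction energy of -8.5 kcal/mol in electronic energy between the separate, relaxed molecules of the two sides at ωB97M-V/def2-TZVP//B3LYP-D3(BJ)/def2-SVP in the gas phase.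

The medium comes next, and I take the four models one at a time. First, going from the gas phase to a conductor-like polarizable continuum model of toluene at B3LYP-D3(BJ)/def2-SVP, in electronic energy, moves the barrier, counted from the reactant at its lowest located minimum, by 0.6 kcal/mol, which counts as about the same. Second, going from the gas phase to the SMD (solvation model based on density) continuum model of toluene at B3LYP-D3(BJ)/def2-SVP, in electronic energy, raises the barrier, counted from the reactant at its lowest located minimum, by 1.2 kcal/mol. Third, going from the gas phase to a conductor-like polarizable continuum model of acetonitrile at B3LYP-D3(BJ)/def2-SVP, in electronic energy, moves the barrier, counted from the reactant at its lowest located minimum, by 1.0 kcal/mol, which counts as about the same. Fourth, going from the gas phase to the SMD (solvation model based on density) continuum model of acetonitrile at B3LYP-D3(BJ)/def2-SVP, in electronic energy, raises the barrier, counted from the reactant at its lowest located minimum, by 1.6 kcal/mol.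

Last comes the climb itself, one method after another. With the saddle point and the minima on both sides kept as optimised at B3LYP-D3(BJ)/def2-SVP, the barrier in electronic energy above the reactant at its lowest located minimum in the gas phase comes to 32.1 kcal/mol at B3LYP-D3(BJ)/def2-SVP, 32.2 kcal/mol at B3LYP-D3(BJ)/6-31G(d), 30.4 kcal/mol at B3LYP-D3(BJ)/def2-TZVP, 37.2 kcal/mol at ωB97X-D/def2-SVP and 34.7 kcal/mol at ωB97M-V/def2-TZVP. The blind forecast of 27.0 kcal/mol for the barrier in electronic energy above the reactant at its lowest located minimum at ωB97M-V/def2-TZVP//B3LYP-D3(BJ)/def2-SVP in the gas phase lies 7.7 kcal/mol under the calculated value.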